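The bonds to be made and broken are read from the drawn reaction, `C/[C:1](C[N:3](C)[C:4](N)=O)=[N:8]/O>>C[C@@:1]1([N:8](O)[C:4](N)=O)C[N:3]1C`: N3-C1 and C4-N8 form, and N3-C4 breaks. The steps of its class are taken from two public data sets and computed anew: those in which the same pattern of bonds between the same elements forms, breaks and changes in order. The reactant is one open-chain molecule with an oxime at one end and a urea at the other. In the oxime part, C1 carries a methyl group and a methylene group and is doubly bonded to N8, and N8 bears a hydroxy group. In the urea part, C4 carries the carbonyl oxygen and an amino group and is bonded to N3. N3 is a tertiary nitrogen: it bears a methyl group, C4, and the methylene group that links it to C1. One methylene carbon separates N3 from C1, and C4 and N8 share no bond in the reactant. In this one step the carbamoyl unit, C4 with its oxygen and amino group, passes from N3 to N8, and N3 attaches to C1. C1-N8 drops to a single bond. At the saddle point the reacting atoms C1, N3, C4 and N8 form a ring of four atoms. The methyl groups on C1 and N3, the hydroxy group on N8, and the oxygen and amino group on C4 each stay on their atoms. The product holds a new three-membered ring made of C1, the methylene carbon and N3. C1 is now a stereocentre as drawn, bearing its methyl group and N8, and N8 bears the hydroxy group and the urea carbon C4. Gas phase, electronic energies, barriers from the minimum at the reactant end of the path; the geometries come from B3LYP-D3(BJ)/def2-SVP. The barrier of this step: 79.5 kcal/mol at B3LYP/def2-SVP; 78.1 kcal/mol at B3LYP-D3(BJ)/def2-SVP; the move, -1.4 kcal/mol. The class's own record, 101 steps computed alike: a median move of -0.6 kcal/mol, eight of ten from -1.7 kcal/mol to +0.2 kcal/mol: this step lies inside that span. A next step of this class computed alike: its barrier at B3LYP/def2-SVP plus the class's median, give or take 1.1 kcal/mol, is what to expect at B3LYP-D3(BJ)/def2-SVP: it held in eight of ten or more of these steps. For this step too the sum came within the allowance: 78.9 kcal/mol, 0.8 kcal/mol from its barrier at B3LYP-D3(BJ)/def2-SVP; without the median added the miss is 1.4 kcal/mol; this step is one of the 101 steps counted.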